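`C[c:3]1[n:9][n:4][n:6](-c2cccc(C#N)c2)[n:2]1`

Start with the drawing, and leave the energies aside for now. You have a ring of five atoms, four nitrogens and one carbon. The carbon, C3, carries a methyl group. Its neighbours in the ring are N9 and N2, and N2 is joined to N6. N6 carries the other substituent, a phenyl ring with a cyano group in the meta position. N4 stands between N6 and N9, and these two ring atoms N4 and N9 carry no group. Here is the step as drawn: `C[c:3]1[n:9][n:4][n:6](-c2cccc(C#N)c2)[n:2]1>>C[C:3]#[N+:2][N-:6]c1cccc(C#N)c1.[N:9]#[N:4]`.

As drawn, from left to right, this step is a loss of dinitrogen from a 2,5-disubstituted tetrazole to a nitrile imine.

Which bonds does that ask for? Two ring bonds break, C3-N9 and N6-N4. On the right, N9 and N4 stand alone as dinitrogen, joined by a triple bond, and C3 and N2 are drawn with a triple bond as well. What remains of the ring is the chain of C3, N2 and N6, with the methyl group at one end and the substituted phenyl ring at the other. The formal charges sit on N2, positive, and on N6, negative.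

What can you reason from the structures alone? Take a forecaster who had only these drawings to go on. The forecaster reasoned that opening the ring would cost stabilisation. It expected the nitrile imine to be a high-energy species, so the step should be uphill. The forecaster reasoned that the barrier would go along with that cost. The methyl group on C3 was thought to give the developing dipole weak support, and that should push the barrier up. The cyano group was expected to help N6 with its negative character, but the meta position should limit that help.

Which bond should go first? The forecaster judged N6-N4 to be the weaker link. It reasoned that this nitrogen-nitrogen single bond would sit beside lone pairs and on the atom that would carry the negative charge. It expected N6-N4 to stretch first and the stronger C3-N9 to lag. The forecaster argued that an uphill step should place the transition state late, past the midpoint. It reasoned that the dinitrogen unit would need to build up its triple bond before the ring let go. It pictured one stage through one transition state with no intermediate.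

Now follow the atoms along the path. In what follows, energies are given in electronic energy at B3LYP-D3(BJ)/def2-SVP in the gas phase, unless something else is named, and a barrier is counted from the minimum at the reactant end of the path. For the bonds, the bond orders are of Wiberg's kind, in the IAO basis and the charges are IAO charges. What is there to look at on the way up? Keep your eye on the two ring bonds that break, C3-N9 and N6-N4, and read each one by its length and its bond order. 23% into the stretch of the path in which the bonds change, the electronic energy at B3LYP-D3(BJ)/def2-SVP in the gas phase stands at 25.2 kcal/mol above the minimum at the reactant end of the path; C3-N9 is 1.40 Å long (bond order 1.14), N6-N4 is 1.79 Å long (0.75).

Where is the top of the climb? The transition state lies at 60% of the stretch of the path in which the bonds change. The calculation gives a barrier of 37.3 kcal/mol in electronic energy above the minimum at the reactant end of the path at B3LYP-D3(BJ)/def2-SVP in the gas phase, and right beside it stands a barrier of 44.7 kcal/mol in electronic energy above the minimum at the reactant end of the path at ωB97M-V/def2-TZVP//B3LYP-D3(BJ)/def2-SVP in the gas phase. Now the height itself. The blind forecast of 40.0 kcal/mol for the barrier in electronic energy above the minimum at the reactant end of the path at B3LYP-D3(BJ)/def2-SVP in the gas phase lies 2.7 kcal/mol over the calculated value. And the position of that saddle point, read from the bonds? The blind forecast that the transition state would be late holds: judged by how far the bond changes have come, the transition state is late.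

Next comes the question of sequence. N6-N4 reaches half of its change at 32% of the stretch of the path in which the bonds change, and C3-N9 reaches half of its change at 56% of that stretch. The blind forecast that N6-N4 would change before C3-N9 along the path holds: along the path N6-N4 changes before C3-N9. What of the shape of the whole stretch? The forecast that the path would run in one stage holds: along the path the bonds change in one stage.

You have one more place to stop, past the saddle point, with the same two bonds in view. 75% into the stretch of the path in which the bonds change, the electronic energy at B3LYP-D3(BJ)/def2-SVP in the gas phase stands at 33.5 kcal/mol above the minimum at the reactant end of the path; C3-N9 is 2.03 Å long (bond order 0.25), N6-N4 is 2.30 Å long (0.17). The point at 75% of that stretch is not the path's end: its energy stands 17.6 kcal/mol above the minimum at the product end of the path. For the step as a whole you have a reaction energy in electronic energy between the minima at the two ends of the path at B3LYP-D3(BJ)/def2-SVP in the gas phase that comes to 15.9 kcal/mol.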